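Bonds to account for in `FC(F)[CH2:3][OH:6].C[C:4](C)=[N:1]c1ccncc1>>FC(F)[CH:3]=[O:6].C[CH:4](C)[NH:1]c1ccncc1`: H3-C4 and H6-N1 form, H3-C3 and O6-H6 break. So H3 passes from C3 to C4, and H6 passes from O6 to N1. In the drawing, C3-O6 rises to a double bond and C4-N1 drops to a single bond. C3 carries the difluoromethyl group, C4 carries two methyl groups, and N1 carries the pyridine ring. As drawn, from left to right, this step is an uncatalysed transfer of two hydrogens from an alcohol to an imine.

Note to self on the setup: the saddle point and the minima on both sides were optimised at B3LYP-D3(BJ)/def2-SVP, and every other level below is a single point on those structures. How high is the barrier at the geometry's own level? How far from that number does each other level lie? And what does the reaction energy come to at each level? For this whole note, energies are given in electronic energy at B3LYP-D3(BJ)/def2-SVP in the gas phase and a barrier is counted from the separated molecules, unless something else is named.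

Barriers first. Starting with the geometry's own level, the calculation gives a barrier of 19.9 kcal/mol at B3LYP-D3(BJ)/def2-SVP in the gas phase, in electronic energy, above the separated molecules. The first single point keeps the basis set of the geometry's level and yields a barrier of 19.5 kcal/mol at PBE0-D3(BJ)/def2-SVP//B3LYP-D3(BJ)/def2-SVP in the gas phase, in electronic energy, above the separated molecules. Its partner with the other basis set comes to a barrier of 25.0 kcal/mol at PBE0-D3(BJ)/def2-TZVP//B3LYP-D3(BJ)/def2-SVP in the gas phase, in electronic energy, above the separated molecules. Two single points remain, and the first of this pair shows a barrier of 28.3 kcal/mol at M06-2X/6-31G(d)//B3LYP-D3(BJ)/def2-SVP in the gas phase, in electronic energy, above the separated molecules. The second of the pair has a barrier of 31.6 kcal/mol at M06-2X/6-311+G(d,p)//B3LYP-D3(BJ)/def2-SVP in the gas phase, in electronic energy, above the separated molecules.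

Now the energy between the two sides of the reaction, with the levels in the same order. The geometry's own level has a -0.2 kcal/mol reaction energy at B3LYP-D3(BJ)/def2-SVP in the gas phase, in electronic energy, between the separate, relaxed molecules of the two sides. Next in line is a 0.0 kcal/mol reaction energy at PBE0-D3(BJ)/def2-SVP//B3LYP-D3(BJ)/def2-SVP in the gas phase, in electronic energy, between the separate, relaxed molecules of the two sides. Its partner shows a 2.2 kcal/mol reaction energy at PBE0-D3(BJ)/def2-TZVP//B3LYP-D3(BJ)/def2-SVP in the gas phase, in electronic energy, between the separate, relaxed molecules of the two sides. The third single point has a 1.3 kcal/mol reaction energy at M06-2X/6-31G(d)//B3LYP-D3(BJ)/def2-SVP in the gas phase, in electronic energy, between the separate, relaxed molecules of the two sides. The fourth has a 3.2 kcal/mol reaction energy at M06-2X/6-311+G(d,p)//B3LYP-D3(BJ)/def2-SVP in the gas phase, in electronic energy, between the separate, relaxed molecules of the two sides.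

Last, the shifts of the barrier, one single point at a time and in the same order again. For the first, set against B3LYP-D3(BJ)/def2-SVP, PBE0-D3(BJ)/def2-SVP//B3LYP-D3(BJ)/def2-SVP moves the barrier, counted from the separated molecules, by 0.4 kcal/mol: the two values count as about the same; both barriers are in electronic energy in the gas phase. For its partner, set against B3LYP-D3(BJ)/def2-SVP, PBE0-D3(BJ)/def2-TZVP//B3LYP-D3(BJ)/def2-SVP raises the barrier, counted from the separated molecules, by 5.1 kcal/mol; both barriers are in electronic energy in the gas phase. For the third, set against B3LYP-D3(BJ)/def2-SVP, M06-2X/6-31G(d)//B3LYP-D3(BJ)/def2-SVP raises the barrier, counted from the separated molecules, by 8.4 kcal/mol; both barriers are in electronic energy in the gas phase. For the fourth, set against B3LYP-D3(BJ)/def2-SVP, M06-2X/6-311+G(d,p)//B3LYP-D3(BJ)/def2-SVP raises the barrier, counted from the separated molecules, by 11.7 kcal/mol; both barriers are in electronic energy in the gas phase.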